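The ring of atoms in which the bonds change has five members at the saddle point, and the reaction as drawn names them: `C/[C:8](C1CC1)=[S+:6]\[O-:9].FC(F)(F)[C:4]#[CH:1]>>C[C@:8]1(C2CC2)[S:6][O:9][C:4](C(F)(F)F)=[CH:1]1`.

The step drawn here, read from left to right, is a 1,3-dipolar cycloaddition of a sulfine (a thiocarbonyl oxide) to an alkyne.

What is the sulfine made of? Its core is a chain of three atoms, C8, S6 and O9. C8 carries a methyl group and a cyclopropyl group, a ring of three carbons, and a double bond joins it to S6. S6 bears a positive formal charge. O9, bound to S6 alone, bears a negative formal charge.

What is the alkyne made of? A triple bond joins C1 and C4. C1 is the terminal carbon and carries one hydrogen. C4 carries the trifluoromethyl group.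

Which ends of the two molecules meet? C8 of the sulfine meets C1 of the alkyne, and O9 meets C4, the carbon with the trifluoromethyl group. S6 stays bonded to C8 and O9, and no new bond reaches it.

Which bonds change as drawn? Two bonds form, C8-C1 and O9-C4. C8-S6 drops to a single bond. C1-C4 goes from a triple bond to a double bond. No bond breaks.

What is new in the product? A five-membered ring closes through C8, S6, O9, C4 and C1, with its one double bond between C1 and C4. The formal charges on S6 and O9 are gone. C8 now bears four different neighbours, the methyl group, the cyclopropyl group, S6 and C1, and is a stereocentre.

B3LYP-D3(BJ)/def2-SVP, gas phase, for energies, geometries and harmonic frequencies alike; in this class two molecules meet at the saddle point, and both barriers count from the separated molecules.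

Zero-point energy is what a molecule's vibrations keep at absolute zero; a barrier takes in its change from starting point to saddle point.

11.5 kcal/mol in electronic energy, 12.3 kcal/mol with zero-point energy: a correction of +0.8 kcal/mol.

In the 615 reactions counted for this class the median correction is +1.0 kcal/mol, four in five from +0.7 kcal/mol to +1.3 kcal/mol.

For a further reaction of the class: its electronic barrier plus 1.0 kcal/mol, margin 0.3 kcal/mol: enough in at least four of five counted reactions.

11.5 kcal/mol plus 1.0 kcal/mol makes 12.5 kcal/mol; computed: 12.3 kcal/mol; the gap, 0.2 kcal/mol, lies inside the margin. Oxidised sulfur needs a larger basis than def2-SVP. On the same geometries the more reliable ωB97M-V/def2-TZVP gives this step an electronic barrier of 20.8 kcal/mol.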